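In the reactant `N#Cc1ccc([C:1]([CH2:8][O:4][CH:2]=[CH2:7])=[CH2:3])cc1` the central allyl carbon C1 bears the aryl ring with its para cyano group, is joined to the methylene C8 that carries the ether oxygen O4, and holds the terminal methylene C3. On the other side of O4 stands the vinyl unit C2 and C7. To reach `N#Cc1ccc([C:1](=[CH2:8])[CH2:3][CH2:7][CH:2]=[O:4])cc1`, C7-C3 forms and O4-C8 breaks. The reacting atoms form a ring of six atoms at the transition state, and the path treated is the boat.

The forecaster reasoned that the aryl ring stands next to an alkene on both sides of the equation, so that it should change the reaction energy hardly at all. It reasoned that the driving force would come from exchanging a carbon-oxygen single bond and a carbon-carbon double bond for a carbon-carbon single bond and a stronger carbonyl double bond. For the barrier, the forecaster expected the aryl and cyano groups to count for little. It thought that a chair would be the easier arrangement for an open chain, and that the boat should cost several units above it.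

A convention is needed before any energy is quoted: unless something else is named, an energy here is an electronic energy at ωB97M-V/def2-TZVP on geometries from B3LYP-D3(BJ)/def2-SVP in the gas phase, and a barrier is counted from the reactant at its lowest located minimum. For the boat saddle point the calculation gives a barrier of 35.7 kcal/mol in electronic energy above the reactant at its lowest located minimum at ωB97M-V/def2-TZVP//B3LYP-D3(BJ)/def2-SVP in the gas phase. On this quantity, the blind forecast of 33.0 kcal/mol for the barrier in electronic energy above the reactant at its lowest located minimum at ωB97M-V/def2-TZVP//B3LYP-D3(BJ)/def2-SVP in the gas phase came out 2.7 kcal/mol too low. The blind forecast of -19.0 kcal/mol for the reaction energy in electronic energy between the separate, relaxed molecules of the two sides at ωB97M-V/def2-TZVP//B3LYP-D3(BJ)/def2-SVP in the gas phase came out 0.8 kcal/mol too low, which counts as a hit.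

That same saddle point carries other values once the kind of energy is changed. With the vibrational ground level included, going from electronic energy to electronic energy with zero-point energy at B3LYP-D3(BJ)/def2-SVP in the gas phase lowers the barrier, counted from the reactant at its lowest located minimum, by 1.5 kcal/mol. As for the enthalpy, going from electronic energy to enthalpy at B3LYP-D3(BJ)/def2-SVP in the gas phase lowers the barrier, counted from the reactant at its lowest located minimum, by 1.8 kcal/mol. The free energy follows as a barrier of 35.0 kcal/mol in free energy (harmonic, 1 atm) above the reactant at its lowest located minimum at ωB97M-V/def2-TZVP//B3LYP-D3(BJ)/def2-SVP in the gas phase. With the low modes treated after Grimme, the result is a barrier of 34.7 kcal/mol in free energy (low modes after Grimme, 1 atm) above the reactant at its lowest located minimum at ωB97M-V/def2-TZVP//B3LYP-D3(BJ)/def2-SVP in the gas phase. The standard state of a free energy for dissolved species is a fixed reference concentration of one mole per litre, in place of the reference pressure used for a gas. On that state the computed value is a barrier of 35.0 kcal/mol in free energy (harmonic, 1 M) above the reactant at its lowest located minimum at ωB97M-V/def2-TZVP//B3LYP-D3(BJ)/def2-SVP in the gas phase.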